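Which bonds have to be made and broken in `C[Si](C)(C)c1cc[n:3][c:7]([N:9]=[N+:8]=[N-:5])c1>>C[Si](C)(C)c1cc[n:3]2[c:7](c1)[n:9][n:8][n:5]2`? Compare the two sides and you find one new bond: N3-N5 forms. Does anything have to break outright? Nothing does: every pair of atoms joined on the left stays joined on the right. Other bonds stay in place and change their order, among them C7-N9, N9-N8 and N8-N5, though N8-N5 changes only in its computed order and stays double in the product's Kekulé form. You see C7-N9 drawn as a single bond on the left and N8-N5 drawn as a double bond, and the right side draws both inside the new ring.

What do you start from? You start from a pyridine ring: six atoms, N3 and five carbons. C7 is a ring carbon next to N3, and it carries the azide group through N9. That group is a chain of three nitrogens, N9, N8 and N5, with a formal positive charge on N8 and a formal negative charge on N5. The trimethylsilyl group stands on the ring carbon opposite N3, and none of the bonds that change touches it.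

Where does N3 find its partner? It finds it in the same molecule. Walk from N3 through C7, N9 and N8 and you arrive at N5, the free end of the chain. Join the two ends and a ring closes. How large is that ring? Count it on the right: N3, C7, N9, N8 and N5, so five atoms, four nitrogens and one carbon. It shares N3 and C7 with the six-membered ring, which is still there in the product. The formal charges of the azide group are gone from the right side, and no hydrogen changes its place. One molecule goes in and one comes out.

How high is the barrier to this closure? Energies are electronic, at B3LYP-D3(BJ)/def2-SVP; the barrier is counted from the minimum at the reactant end of the path; each number in a solvent rests on single points at the gas-phase geometries and is set against the gas phase; 0.5 kcal/mol or less counts as about the same. For the closure of N3-N5, the calculation gives a barrier of 20.2 kcal/mol in the gas phase. For acetonitrile, the conductor-like model lowers the barrier by 1.5 kcal/mol; SMD lowers it by 2.2 kcal/mol. For toluene, the conductor-like model lowers the barrier by 0.8 kcal/mol; SMD lowers it by 1.4 kcal/mol. In the conductor-like model the barrier comes out 0.7 kcal/mol lower in acetonitrile than in toluene. The charges are IAO charges. The labelled atoms are the ring nitrogen N3, the ring carbon C7 and the three azide nitrogens N9, N8 and N5, and at them N3-N5 forms while C7-N9, N9-N8 and, as computed, N8-N5 change their order. Signs aside, the labelled atoms bear 0.38 e less charge at the transition state than at the reactant end of the path. In every 100 steps computed alike whose labelled atoms bear over 0.10 e less charge, signs aside, at the transition state, acetonitrile in the conductor-like model lowers the barrier in 31, raises it in 33 and leaves it about the same in 36: this step belongs to the 31 with the lower barrier; in SMD acetonitrile lowers this step's barrier.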